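`c1ccc(-c2ccc[c:5]([N+:6]#[C-:3])c2)cc1`

A: C5 is a ring carbon that carries the isocyano group through N6, with C3 as the terminal carbon of that group. N6 bears the formal positive charge and C3 the formal negative one, and a phenyl ring stands meta to C5 on the same ring. The step as drawn is `c1ccc(-c2ccc[c:5]([N+:6]#[C-:3])c2)cc1>>c1ccc(-c2ccc[c:5]([C:3]#[N:6])c2)cc1`.

B: Which bonds change?

A: C5-C3 forms and C5-N6 breaks.

A: The step drawn here, read from left to right, is a rearrangement of an isocyanide to a nitrile.

B: What would one expect for the climb from the structures alone?

A: The forecaster pictured the aryl group sliding across the carbon-nitrogen triple bond through a bridged transition state. The forecaster thought the meta phenyl ring would add only a small inductive effect. The forecaster reasoned that the ring's pi system would help the bridged structure, but it argued that both partial bonds would be weak at the saddle point.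

B: And the product side?

A: The forecaster argued that the new carbon-carbon single bond would be stronger than the carbon-nitrogen single bond lost. It expected the nitrile triple bond to be more stable than the charge-separated isocyanide arrangement.

B: On what footing do we count energies?

A: Here the level is ωB97M-V/def2-TZVP//B3LYP-D3(BJ)/def2-SVP in the gas phase and the energies are given in electronic energy, unless something else is named; a barrier is counted from the reactant at its lowest located minimum.

B: How high is the barrier?

A: The calculation gives a 37.2 kcal/mol barrier in electronic energy above the reactant at its lowest located minimum at ωB97M-V/def2-TZVP//B3LYP-D3(BJ)/def2-SVP in the gas phase. The blind forecast of 38.0 kcal/mol for the barrier in electronic energy above the reactant at its lowest located minimum at ωB97M-V/def2-TZVP//B3LYP-D3(BJ)/def2-SVP in the gas phase lies 0.8 kcal/mol over the calculated value and counts as a hit.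

B: Does that figure stay put across kinds of energy?

A: The first rung is a 35.5 kcal/mol barrier in electronic energy with zero-point energy above the reactant at its lowest located minimum at ωB97M-V/def2-TZVP//B3LYP-D3(BJ)/def2-SVP in the gas phase. The next rung is a 35.4 kcal/mol barrier in enthalpy above the reactant at its lowest located minimum at ωB97M-V/def2-TZVP//B3LYP-D3(BJ)/def2-SVP in the gas phase.

B: And the free energy of activation?

A: It is the height of the saddle point over the reactant once enthalpy and entropy are both counted. For this saddle point the figure is a 35.8 kcal/mol barrier in free energy (harmonic, 1 atm) above the reactant at its lowest located minimum at ωB97M-V/def2-TZVP//B3LYP-D3(BJ)/def2-SVP in the gas phase.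

B: What of the standard state and the low modes?

A: The switch of standard state gives a 35.8 kcal/mol barrier in free energy (harmonic, 1 M) above the reactant at its lowest located minimum at ωB97M-V/def2-TZVP//B3LYP-D3(BJ)/def2-SVP in the gas phase. The low-mode treatment gives a 35.7 kcal/mol barrier in free energy (low modes after Grimme, 1 atm) above the reactant at its lowest located minimum at ωB97M-V/def2-TZVP//B3LYP-D3(BJ)/def2-SVP in the gas phase. With both switches the calculation stands at a 35.7 kcal/mol barrier in free energy (low modes after Grimme, 1 M) above the reactant at its lowest located minimum at ωB97M-V/def2-TZVP//B3LYP-D3(BJ)/def2-SVP in the gas phase.

B: From where else can the count start?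

A: The minimum at the reactant end of the path is a starting point of its own. From there the calculation finds a 37.2 kcal/mol barrier in electronic energy above the minimum at the reactant end of the path at ωB97M-V/def2-TZVP//B3LYP-D3(BJ)/def2-SVP in the gas phase.

B: Where does the step lead?

A: The calculation arrives at a reaction energy of -19.7 kcal/mol in electronic energy between the separate, relaxed molecules of the two sides at ωB97M-V/def2-TZVP//B3LYP-D3(BJ)/def2-SVP in the gas phase. Beside it stands a reaction energy of -19.6 kcal/mol in electronic energy between the minima at the two ends of the path at ωB97M-V/def2-TZVP//B3LYP-D3(BJ)/def2-SVP in the gas phase. A further figure is a reaction energy of -19.2 kcal/mol in electronic energy between the minima at the two ends of the path at B3LYP-D3(BJ)/def2-SVP in the gas phase. The blind forecast of -22.0 kcal/mol for the reaction energy in electronic energy between the separate, relaxed molecules of the two sides at ωB97M-V/def2-TZVP//B3LYP-D3(BJ)/def2-SVP in the gas phase lies 2.3 kcal/mol under the calculated value.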